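The forecaster could see the structures, the bonds that change, the level and the medium. It could see no number of the calculation. The drawing in front of it was this: `C([C@@]([NH2+:9]CCC)([O-:2])OCC(F)(F)F)(=O)C[C@@H](CCC)C(=O)O.c1ccc[c:1]([nH:5]1)=[O:4]>>C(O)(=O)[C@@H](CC([C@]([OH:2])([NH:9]CCC)OCC(F)(F)F)=O)CCC.c1c[c:1]([OH:4])[n:5]cc1`

Reading that by hand. The substrate has one tetrahedral carbon carrying four groups: a ketone carbonyl, a trifluoroethoxy group, O2 with a formal negative charge, and N9 with a formal positive charge. N9 carries a propyl group and two hydrogens, one of them H9. The pyridone is a six-membered ring. It carries H5 on N5, and O4 sits on C1 as a carbonyl oxygen. Across the arrow, O2-H5 forms and H9-O4 forms, while N9-H9 breaks and N5-H5 breaks. In the product the formal charges on O2 and N9 are gone, and the former H9 sits on O4.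

The change drawn is a proton relay through 2-pyridone which converts a zwitterionic tetrahedral adduct into the neutral one.

The forecaster reasoned that separated charges on neighbours of the tetrahedral carbon were very costly. It reasoned that neutralising them should release a lot of energy. The forecaster expected that release to survive the price of the tautomer change in the pyridone. It concluded that a strongly downhill step should be an easy one. The forecaster thought the donor-acceptor distances in the reactant would be short. It inferred that heavy-atom reorganisation should cost little. For the lengths, the forecaster thought the alkoxide oxygen the strongest base present. It expected that oxygen to pull H5 hard from the acidic nitrogen. The forecaster reasoned that H5 should stand close to O2 in the transition structure. It expected N9-H9 to be stretched to a similar extent. The forecaster pictured H9 as short of a complete transfer to O4.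

Now the calculation.

A neural network potential named OrbMol v2 yielded the geometries and energies. On the energies, barriers count from the minimum on the reactant side, in gas-phase electronic energy, unless noted; in that minimum the molecules lie together as one complex.

The calculation arrives at a 6.0 kcal/mol barrier. The blind forecast of 3.0 kcal/mol for the barrier was 3.0 kcal/mol too low. Next comes a reaction energy of -0.2 kcal/mol, between the path's two minima, with the products together as one complex. At this level, and between these minima, the step is less downhill than the forecaster expected. The barrier rests on a single initial conformer.

On to the bonds. The Wiberg bond orders are those of GFN2-xTB. Around H5 there is a bond order of 0.62 for N5-H5 in the transition structure, beside a bond order of 0.27 for O2-H5. Around H9 there is a bond order of 0.35 for N9-H9, beside a bond order of 0.50 for H9-O4. In the pyridone ring, the carbon-oxygen bond shows a bond order of 1.32 for O4-C1.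

Now the lengths around H5. The nitrogen side gives N5-H5 of length 1.04 Å at the path's reactant end, and then N5-H5 at 1.14 Å at the saddle point. On the oxygen side the product has O2-H5 at 1.00 Å at the path's product end. The saddle point has an O2-H5 length of 1.37 Å in the transition state. The guess of 1.18 Å for O2-H5 lay 0.19 Å too short.

Then the lengths around H9. The oxygen of the pyridone gives H9-O4 at 1.00 Å at the path's end, and also H9-O4 at 1.16 Å at the saddle. The ammonium nitrogen has an N9-H9 length of 1.05 Å at the reactant end of the path. In the calculated saddle point there is N9-H9 at 1.36 Å at the saddle. The forecast of 1.22 Å for N9-H9 lay 0.14 Å too short. The potential was fitted to ωB97M-V with def2-TZVPD. A fit to DFT on similar steps lowered the energy of the saddle point by three tenths of a kcal/mol.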